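Here is the problem as it is set. You are given the step `[H]/[N:6]=[CH:7]\[C:9](=O)[NH:2]N>>N[NH:2][CH:7]1[NH:6][C:9]1=O`, one molecule on each side. How high is the barrier, and which of the two new bonds, N2-C7 or C9-N6, is further along at the transition state? For the convention, unless something else is named, an energy here is an electronic energy at B3LYP-D3/TZVP in the gas phase, and a barrier is counted from the reactant as the data set optimised it on its own. The energies are the RGD1 data set's own, at B3LYP-D3/TZVP; the set assigned the saddle point to this reaction with a trained classifier and reports no path followed from it at a DFT level; bond orders and charges are ours, at B3LYP-D3(BJ)/def2-SVP on the data set's geometries.

Read the structures with me. In the reactant, C9 is the carbonyl carbon. It holds the hydrazide nitrogen N2 on one side and the imine carbon C7 on the other, and C7 is double-bonded to N6. In the product, C7, N6 and C9 make a ring of three atoms, and N2 with its amino group now stands on C7. Which bonds must differ between the two pictures? N2-C9 breaks, N2-C7 forms and C9-N6 forms. The double bond C7-N6 drops to a single bond. The reacting atoms N2, C7, N6 and C9 make a ring of four at the saddle point.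

What would you say from the drawings alone? The forecaster reasoned that the reactant gives up the conjugation between imine, carbonyl and hydrazide nitrogen. It reasoned that an amide-type carbon-nitrogen bond has to be cut while a small ring with a carbonyl is built. The forecaster judged that the imine nitrogen should be a poor nucleophile toward this carbonyl, and it expected a barrier above that of ordinary pericyclic steps.

The calculation gives a barrier of 91.9 kcal/mol in electronic energy at B3LYP-D3/TZVP in the gas phase (above the reactant as the data set optimised it on its own). On the height of the barrier, the blind forecast of 60.0 kcal/mol for the barrier in electronic energy at B3LYP-D3/TZVP in the gas phase (above the reactant as the data set optimised it on its own) came out 31.9 kcal/mol too low. What of the two sides? The calculation gives a reaction energy of 36.4 kcal/mol in electronic energy at B3LYP-D3/TZVP in the gas phase (between the molecules of the two sides, each as the data set optimised it on its own). For the way back it gives a reverse barrier of 55.5 kcal/mol in electronic energy at B3LYP-D3/TZVP in the gas phase (above the product as the data set optimised it on its own).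

Now the geometry. The forecaster argued that N6 and C9 already stand close in the reactant, so it expected that ring bond to be the more developed one. The forecaster pictured N2 bridging C9 and C7, and it expected the new contact to C7 to be the longer one.

The calculated saddle point shows 1.75 Å for N2-C7 and 2.09 Å for C9-N6 and 1.97 Å for N2-C9 at the transition state. For the migrating nitrogen, the forecast of 1.95 Å for N2-C7 came out 0.20 Å too long. For the ring closure, the forecast of 1.70 Å for C9-N6 came out 0.39 Å too short.

How far has each bond come? A word on definitions: bond orders are Wiberg bond orders in the IAO basis and charges are IAO charges, at B3LYP-D3(BJ)/def2-SVP on the data set's geometries. For the two new bonds, N2-C7 has made 56% of its change in bond order at the transition state, and C9-N6 has made 20% of its change in bond order. The forecaster's guess that the ring bond C9-N6 would be the more developed one did not hold. For the breaking bond, N2-C9 has made 75% of its change in bond order. The imine bond shows a bond order of 1.34 for C7-N6. Where does the saddle point stand overall? The three forming and breaking bonds have made 50% of their change in bond order on average, and the saddle point is central. The calculation also gives a synchronicity of 0.70 at the transition state.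

In short: a barrier of 91.9 kcal/mol in electronic energy at B3LYP-D3/TZVP in the gas phase (above the reactant as the data set optimised it on its own); N2-C7 further along than C9-N6 at the transition state.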